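What is the barrier for the loss of sulfur dioxide from `C[Si](C)(C)O[C:5]1=[CH:4][CH2:6][S:9](=O)(=O)[CH2:3]1`, given that one saddle point can be quoted as several correct numbers?

The reactant is a five-membered ring with one sulfur atom in it. S9 carries two oxygens, and its two ring neighbours are the methylene carbons C3 and C6. C3 is also bonded to C5, and C6 is also bonded to C4. C5 and C4 share the ring double bond. C5 carries the oxygen of the trimethylsilyloxy group, and C4 carries one hydrogen. S9 has no direct bond to C4 or C5.

The drawn product structures fix what must change. C6-S9 breaks, C3-S9 breaks, C6-C4 rises to a double bond, C5-C3 rises to a double bond and C4-C5 drops to a single bond, all in the same step. S9 leaves with its two oxygens as `O=S=O`, and the four carbons C3, C5, C4 and C6 remain as the open chain of `[CH2:6]=[CH:4][C:5](=[CH2:3])O[Si](C)(C)C`, with the silyloxy group still on C5.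

Two questions are open. From which point is the climb to the saddle point counted? And how does its height depend on the level of theory?

The answer needs a convention. Energies are given in electronic energy at ωB97M-V/def2-TZVP//B3LYP-D3(BJ)/def2-SVP in the gas phase, unless something else is named, and a barrier is counted from the reactant at its lowest located minimum. On that count, the calculation gives a barrier in electronic energy above the reactant at its lowest located minimum at ωB97M-V/def2-TZVP//B3LYP-D3(BJ)/def2-SVP in the gas phase that comes to 31.3 kcal/mol.

The path through the saddle point also has a minimum of its own on the reactant side, and that is a starting point too. Counted from there, the same saddle point carries a barrier in electronic energy above the minimum at the reactant end of the path at ωB97M-V/def2-TZVP//B3LYP-D3(BJ)/def2-SVP in the gas phase that comes to 31.2 kcal/mol.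

Now the levels, side by side: the barrier in electronic energy above the reactant at its lowest located minimum in the gas phase, always with the saddle point and the minima on both sides as optimised at B3LYP-D3(BJ)/def2-SVP, comes to 15.8 kcal/mol at B3LYP-D3(BJ)/def2-SVP, 18.8 kcal/mol at B3LYP-D3(BJ)/6-31G(d), 25.2 kcal/mol at M06-2X/6-311+G(d,p), 30.9 kcal/mol at ωB97X-D/def2-TZVP and 31.3 kcal/mol at ωB97M-V/def2-TZVP. Each can also be set against the level of the geometry. Taking them in turn, going from B3LYP-D3(BJ)/def2-SVP to B3LYP-D3(BJ)/6-31G(d)//B3LYP-D3(BJ)/def2-SVP, in electronic energy in the gas phase, raises the barrier, counted from the reactant at its lowest located minimum, by 3.0 kcal/mol. Next, going from B3LYP-D3(BJ)/def2-SVP to M06-2X/6-311+G(d,p)//B3LYP-D3(BJ)/def2-SVP, in electronic energy in the gas phase, raises the barrier, counted from the reactant at its lowest located minimum, by 9.4 kcal/mol. Finally, going from B3LYP-D3(BJ)/def2-SVP to ωB97X-D/def2-TZVP//B3LYP-D3(BJ)/def2-SVP, in electronic energy in the gas phase, raises the barrier, counted from the reactant at its lowest located minimum, by 15.2 kcal/mol.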